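Student: For the addition of `[CH2:8]=[C:1](Br)C=O` to `CO[c:6]1[cH:3][cH:2][cH:4]o1`, how high is the barrier, and how does the number depend on the level named beside it?

Tutor: Start with the ring of six reacting atoms at the saddle point: C6, C3, C2 and C4 from the methoxyfuran, C1 and C8 from the bromo aldehyde. The labelled reaction is `CO[c:6]1o[cH:4][cH:2][cH:3]1.O=C[C:1](Br)=[CH2:8]>>CO[C@@:6]12O[C@@H:4]([CH:2]=[CH:3]1)[C@:1](Br)(C=O)[CH2:8]2`. Two bonds form. C6-C8 is a new bond from the carbon that bears the methoxy group to the methylene end. C4-C1 is a new bond to the carbon that carries bromine and the aldehyde group. Inside the diene part, C6-C3 drops to a single bond, C2-C4 drops to a single bond, and C3-C2 rises to a double bond. In the other partner C8-C1 drops to a single bond. The product `CO[C@]12C=C[C@H](O1)[C@](Br)(C=O)C2` is a bicycle with an oxygen bridge, and the saddle point that leads to it is the exo one, with the aldehyde partner s-cis.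

Now your question splits in three. How high is the climb at the level where the geometries were found? What do other levels give as single points on those geometries? How is the reaction energy affected? A convention comes before any energy: the level is B3LYP-D3(BJ)/def2-SVP in the gas phase and the energies are given in electronic energy, unless something else is named; a barrier is counted from the separated molecules.

At the geometry's own level the step has a 10.9 kcal/mol barrier in electronic energy above the separated molecules at B3LYP-D3(BJ)/def2-SVP in the gas phase. The same calculation yields a reaction energy in electronic energy between the separate, relaxed molecules of the two sides at B3LYP-D3(BJ)/def2-SVP in the gas phase that comes to -13.6 kcal/mol.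

Take the next level by name. The single points there put a 16.3 kcal/mol barrier in electronic energy above the separated molecules at M06-2X/def2-TZVP//B3LYP-D3(BJ)/def2-SVP in the gas phase. As for the shift, going from B3LYP-D3(BJ)/def2-SVP to M06-2X/def2-TZVP//B3LYP-D3(BJ)/def2-SVP, in electronic energy in the gas phase, raises the barrier, counted from the separated molecules, by 5.4 kcal/mol. Beside it stands a reaction energy in electronic energy between the separate, relaxed molecules of the two sides at M06-2X/def2-TZVP//B3LYP-D3(BJ)/def2-SVP in the gas phase that comes to -13.4 kcal/mol.

The third level remains. Its single points return a 15.8 kcal/mol barrier in electronic energy above the separated molecules at ωB97M-V/def2-TZVP//B3LYP-D3(BJ)/def2-SVP in the gas phase. Here going from B3LYP-D3(BJ)/def2-SVP to ωB97M-V/def2-TZVP//B3LYP-D3(BJ)/def2-SVP, in electronic energy in the gas phase, raises the barrier, counted from the separated molecules, by 4.9 kcal/mol. For the two sides of the reaction this calculation has a reaction energy in electronic energy between the separate, relaxed molecules of the two sides at ωB97M-V/def2-TZVP//B3LYP-D3(BJ)/def2-SVP in the gas phase that comes to -18.0 kcal/mol.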